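In `COC(=O)[C:6]#[N+:2][N-:3]C.[CH2:1]=[O:7]>>COC(=O)[C:6]1=[N:2][N:3](C)[CH2:1][O:7]1` the bonds to be made are C6-O7 and N3-C1; two bonds form, and the drawing marks none as broken.

The step drawn here, read from left to right, is a 1,3-dipolar cycloaddition of a nitrile imine to a carbonyl group.

What are the two molecules? One, `C[N-:3][N+:2]#[C:6]C(=O)OC`, is an open chain: a methyl group on N3, N3 joined to N2, N2 triple-bonded to C6, and a methyl ester group on C6. As drawn, N3 carries a negative formal charge and N2 a positive one. The other, `[CH2:1]=[O:7]`, is formaldehyde, with C1 double-bonded to O7.

Where do the new bonds put these atoms? C6 takes O7 and N3 takes C1, and the product `COC(=O)[C:6]1=[N:2][N:3](C)[CH2:1][O:7]1` has a five-membered ring of C6, N2, N3, C1 and O7.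

What becomes of the multiple bonds? C6-N2, triple in the reactant as drawn, is double in the product, and O7-C1 drops to a single bond.

What stands at C1 in the product? C1 is a methylene between N3 and O7, and the product carries no formal charge.

One level serves throughout, B3LYP-D3(BJ)/def2-SVP, and the energies are electronic; the zero of every barrier is the separated molecules; a solvent model enters by single points alone, on the geometries optimised in the gas phase.

The barrier of this step is 2.1 kcal/mol in the gas phase, 3.5 kcal/mol in a conductor-like polarizable continuum model of acetonitrile: the change of medium shifts the barrier by +1.4 kcal/mol.

Taking the 54 counted steps of the class together, this change of medium moves the barrier by +2.9 kcal/mol in the median; +1.8 kcal/mol to +4.0 kcal/mol covers eight of ten steps; this step is one of the counted; it lies below that span.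

Where a further step of this class comes in, the estimate of the barrier in the conductor-like model of acetonitrile is the value in the gas phase plus 2.9 kcal/mol, in most cases within 1.1 kcal/mol, the span's greatest distance from the median; that margin is on the change of medium alone.

On the present step 2.1 kcal/mol plus 2.9 kcal/mol comes out at 5.0 kcal/mol, while the conductor-like model of acetonitrile gives 3.5 kcal/mol, a distance of 1.5 kcal/mol, outside the margin; had nothing been added, only 1.4 kcal/mol would lie between the two: this step is served better without the rule.

How often such an estimate holds was counted on some computed cases of the class; for further cases it may hold less often.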